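`CC(=O)/[CH:6]=[N+:4](\C)[CH2-:8].CO[CH:7]=[CH2:9]>>CO[C@@H:7]1[C@H:6](C(C)=O)[N:4](C)[CH2:8][CH2:9]1`

`CC(=O)/[CH:6]=[N+:4](\C)[CH2-:8].C[Se][CH:7]=[CH2:9]>>C[Se][C@H:7]1[C@@H:6](C(C)=O)[N:4](C)[CH2:8][CH2:9]1`

The two reactions drawn here belong to one class: read from left to right, each is a 1,3-dipolar cycloaddition of an azomethine ylide to an alkene.

Both reactions share one azomethine ylide and one set of bond changes. In the ylide, N4 carries a methyl group and a formal positive charge; it is double-bonded to C6, which bears an acetyl group and one hydrogen, and single-bonded to C8, a methylene end with a formal negative charge. The alkene partner has a terminal methylene carbon, C9, double-bonded to C7. In both the methoxy member and the methylseleno member, two bonds form: C6-C7 joins the acetyl-bearing carbon of the ylide to the substituted alkene carbon, and C8-C9 joins the two methylene carbons. The C7-C9 bond drops to a single bond, and so does the N4-C6 bond. As drawn, no bond breaks. The formal charges are gone from the product. The members differ in one group, which sits directly on C7, an atom that gains a bond: the methoxy member has a methoxy group attached through oxygen, and the methylseleno member has a methylseleno group attached through selenium. Each product is a saturated five-membered ring of four carbons and one nitrogen, a pyrrolidine. Its nitrogen bears the methyl group, and the acetyl group and the varied group stand on neighbouring ring carbons.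

Gaps of 1.0 kcal/mol or less are left uncalled; both members' barriers are counted from the separated molecules; no structure is optimised anew for either level: the geometries are those of B3LYP-D3(BJ)/def2-SVP; every barrier below is an electronic energy in the gas phase. The barriers at M06-2X/def2-TZVP are 8.1 kcal/mol for the methoxy member and 5.3 kcal/mol for the methylseleno member; between the two lies a gap of 2.8 kcal/mol, the methylseleno member being the lower. At ωB97M-V/def2-TZVP the barrier is 7.3 kcal/mol for the methoxy member and 4.9 kcal/mol for the methylseleno member; the methylseleno member's is the lower by 2.4 kcal/mol. Between M06-2X/def2-TZVP and ωB97M-V/def2-TZVP the two barriers move by -0.8 kcal/mol (the methoxy member) and -0.4 kcal/mol (the methylseleno member); the gap between the two, counted as the methylseleno member's barrier less the methoxy member's, changes from -2.8 kcal/mol to -2.4 kcal/mol, by 0.4 kcal/mol. Among 93 counted pairs that 110 reactions of the class form, 0.2 kcal/mol is the median size of a barrier's move and 0.2 kcal/mol that of a gap's; eight of ten gaps move by 0.4 kcal/mol or less; counted over the 60 pairs whose gap is called at M06-2X/def2-TZVP: the same order at ωB97M-V/def2-TZVP in 56, the other order in none, too close to call in 4; the count takes in this pair too. Where a further pair of the class comes in, what the gap is at M06-2X/def2-TZVP serves as the estimate at ωB97M-V/def2-TZVP, and eight of ten stay within 0.4 kcal/mol of that; a barrier's own median move, 0.2 kcal/mol, does not exceed a gap's 0.2 kcal/mol; none of these numbers says how accurate either level is. The gap of this pair moves by 0.4 kcal/mol, which lies within the 0.4 kcal/mol that covers eight cases of ten; the methylseleno member has the lower barrier at M06-2X/def2-TZVP and at ωB97M-V/def2-TZVP alike: the order holds.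

How often such an estimate holds was counted on some computed cases of the class; for further cases it may hold less often.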